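The reaction as drawn is `C[CH:4]=[N+:1]=[N-:6].CC(=O)OC[C:2]1=[CH:5]CCC1>>CC(=O)OC[C@@:2]12CCC[C@@H:5]1[C@@H:4](C)[N:1]=[N:6]2`. On the left, C4 of the diazo partner carries a methyl group and one hydrogen, and a double bond joins it to N1, the atom with the positive charge. N6, at the end of the chain, has the negative charge. In the other partner, C2 and C5 are the two alkene carbons of a ring of five carbons. C2 carries a methylene group that bears the ester group, and C5 carries one hydrogen.

The step drawn here, read from left to right, is a 1,3-dipolar cycloaddition of a diazo compound to an alkene.

Which bonds change? Two bonds form, C4-C5 and N6-C2. C4-N1 drops to a single bond, and so does C5-C2. At the saddle point the reacting atoms form a ring of five atoms.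

Where do the structures come from? The saddle point and the minima on both sides were optimised at B3LYP-D3(BJ)/def2-SVP, and every other level here is a single point on those structures. What does each of those levels do to the barrier, and how high is the barrier at each? From here on, energies are given in electronic energy at B3LYP-D3(BJ)/def2-SVP in the gas phase and a barrier is counted from the separated molecules, unless something else is named.

What does an exchange of basis set alone do to the barrier? For the first such exchange, in electronic energy in the gas phase, the change from B3LYP-D3(BJ)/def2-SVP to B3LYP-D3(BJ)/6-31G(d)//B3LYP-D3(BJ)/def2-SVP moves the barrier, counted from the separated molecules, by 0.9 kcal/mol: the two values count as about the same. For a second exchange, in electronic energy in the gas phase, the change from B3LYP-D3(BJ)/def2-SVP to B3LYP-D3(BJ)/def2-TZVP//B3LYP-D3(BJ)/def2-SVP raises the barrier, counted from the separated molecules, by 3.2 kcal/mol.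

Three levels remain, and each has another method as well as another basis set. Taking the first of them, in electronic energy in the gas phase, the change from B3LYP-D3(BJ)/def2-SVP to B3LYP/6-31G(d)//B3LYP-D3(BJ)/def2-SVP raises the barrier, counted from the separated molecules, by 8.2 kcal/mol. With the second, in electronic energy in the gas phase, the change from B3LYP-D3(BJ)/def2-SVP to M06-2X/def2-TZVP//B3LYP-D3(BJ)/def2-SVP raises the barrier, counted from the separated molecules, by 6.1 kcal/mol. With the third, in electronic energy in the gas phase, the change from B3LYP-D3(BJ)/def2-SVP to ωB97X-D/def2-TZVP//B3LYP-D3(BJ)/def2-SVP raises the barrier, counted from the separated molecules, by 6.3 kcal/mol.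

How high is the barrier itself? The starting point is a barrier of 7.7 kcal/mol at B3LYP-D3(BJ)/def2-SVP in the gas phase, in electronic energy, above the separated molecules. The first exchange of basis set leaves the step with a barrier of 6.8 kcal/mol at B3LYP-D3(BJ)/6-31G(d)//B3LYP-D3(BJ)/def2-SVP in the gas phase, in electronic energy, above the separated molecules. The second gives it a barrier of 10.9 kcal/mol at B3LYP-D3(BJ)/def2-TZVP//B3LYP-D3(BJ)/def2-SVP in the gas phase, in electronic energy, above the separated molecules. The three remaining levels are taken in the same order, beginning with a barrier of 15.9 kcal/mol at B3LYP/6-31G(d)//B3LYP-D3(BJ)/def2-SVP in the gas phase, in electronic energy, above the separated molecules. Next stands a barrier of 13.8 kcal/mol at M06-2X/def2-TZVP//B3LYP-D3(BJ)/def2-SVP in the gas phase, in electronic energy, above the separated molecules. The series closes with a barrier of 14.0 kcal/mol at ωB97X-D/def2-TZVP//B3LYP-D3(BJ)/def2-SVP in the gas phase, in electronic energy, above the separated molecules.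

Now the reaction energies, in the same order of levels. The geometry's own level assigns the step a -39.3 kcal/mol reaction energy at B3LYP-D3(BJ)/def2-SVP in the gas phase, in electronic energy, between the separate, relaxed molecules of the two sides. The first exchange of basis set brings a -42.2 kcal/mol reaction energy at B3LYP-D3(BJ)/6-31G(d)//B3LYP-D3(BJ)/def2-SVP in the gas phase, in electronic energy, between the separate, relaxed molecules of the two sides. The second brings a -34.5 kcal/mol reaction energy at B3LYP-D3(BJ)/def2-TZVP//B3LYP-D3(BJ)/def2-SVP in the gas phase, in electronic energy, between the separate, relaxed molecules of the two sides. Of the other three levels, the first yields a -33.5 kcal/mol reaction energy at B3LYP/6-31G(d)//B3LYP-D3(BJ)/def2-SVP in the gas phase, in electronic energy, between the separate, relaxed molecules of the two sides. The next yields a -41.4 kcal/mol reaction energy at M06-2X/def2-TZVP//B3LYP-D3(BJ)/def2-SVP in the gas phase, in electronic energy, between the separate, relaxed molecules of the two sides. The calculation ends with a -42.4 kcal/mol reaction energy at ωB97X-D/def2-TZVP//B3LYP-D3(BJ)/def2-SVP in the gas phase, in electronic energy, between the separate, relaxed molecules of the two sides.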